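The forecaster pictured a concerted group transfer across a cyclic array of six atoms from its first look at the two structures. In the step under discussion, partner A is `C=C[CH:7]([CH3:1])[OH:3]`, which bears C1, H3, O3 and C7, and partner B is `[CH2:4]=[CH2:9]`, which bears C4 and C9. In partner A, C7 carries the methyl carbon C1, a vinyl group and the hydroxyl oxygen O3, and O3 carries H3. In partner B, C4 and C9 are joined by a double bond. Two bonds form and two break: C4-H3 and C9-C1 are new, while H3-O3 and C1-C7 are lost. C7-O3 rises to a double bond, and C9-C4 drops to a single bond.

The forecaster reasoned that the methyl group would migrate poorly in a cyclic transition state. It thought that a carbon could not spread its bonding over two partners as easily as a spherical hydrogen. The forecaster expected the breaking C1-C7 bond to be greatly stretched at the transition state. That cost should drive the barrier above what a hydrogen transfer would need. The vinyl group on C7 and the lone pairs on O3 might help a little, but the forecaster judged that neither would remove the cost of moving a methyl group. H3 was expected to sit roughly between O3 and C4. The transition state was expected to lie near the middle of the coordinate. The forecaster concluded with a figure for the barrier, a distance for each of H3-O3 and C1-C7, and a central transition state.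

The calculation starts from the separate partners. Their frontier orbitals place the HOMO of partner A at -7.2 eV at B3LYP-D3(BJ)/def2-SVP beside the HOMO of partner B at -7.5 eV at B3LYP-D3(BJ)/def2-SVP. The two possible pairings of occupied and empty orbitals give a gap of 7.4 eV from the HOMO of partner A to the LUMO of partner B at B3LYP-D3(BJ)/def2-SVP and a gap of 7.6 eV from the HOMO of partner B to the LUMO of partner A at B3LYP-D3(BJ)/def2-SVP.

For the energies that come next, unless something else is named, an energy here is an electronic energy at M06-2X/def2-TZVP on geometries from B3LYP-D3(BJ)/def2-SVP in the gas phase, and a barrier is counted from the separated molecules. The path has a single stage. How the climb divides between the partners is the next question. The electronic distortion energy of partner B at B3LYP-D3(BJ)/def2-SVP in the gas phase, 11.9 kcal/mol, is smaller than that of partner A, 93.2 kcal/mol. The 93.2 kcal/mol of electronic energy to distort partner A, the 11.9 kcal/mol of electronic energy to distort partner B and the electronic interaction energy of -29.6 kcal/mol between them add up to the barrier of 75.5 kcal/mol in electronic energy above the separated molecules at B3LYP-D3(BJ)/def2-SVP in the gas phase. Beside that figure stands a barrier in electronic energy above the separated molecules at M06-2X/def2-TZVP//B3LYP-D3(BJ)/def2-SVP in the gas phase that comes to 86.1 kcal/mol. The blind forecast of 65.0 kcal/mol for the barrier in electronic energy above the separated molecules at M06-2X/def2-TZVP//B3LYP-D3(BJ)/def2-SVP in the gas phase was 21.1 kcal/mol too low.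

The geometry of the saddle point comes next. The bond to hydrogen starts with H3-O3 measuring 0.97 Å at the reactant end of the path and reaches H3-O3 measuring 1.22 Å at the transition state. The forecast of 1.25 Å for H3-O3 was 0.03 Å too long, which counts as a hit. The carbon framework of partner A opens with C1-C7 measuring 1.53 Å at the reactant end of the path and arrives at C1-C7 measuring 2.25 Å at the transition state. The forecast of 2.15 Å for C1-C7 was 0.10 Å too short, which counts as a hit. The two new bonds have their own pair of distances, C4-H3 measuring 1.33 Å beside C9-C1 measuring 2.30 Å. The step ends with C4-H3 measuring 1.10 Å at the product end of the path and C9-C1 measuring 1.53 Å.

One question remains, the look of the transition state. For this question, by bond order is meant the Wiberg bond order in the IAO basis, by charge the IAO charge, at B3LYP-D3(BJ)/def2-SVP. The bond order of C4-H3 at the transition state, 0.44, and that of C9-C1, 0.43, are about the same. Likewise, the bond order of H3-O3 at the transition state, 0.42, and that of C1-C7, 0.41, are about the same. The carbon-oxygen bond and the carbon-carbon bond of partner B show a C7-O3 bond order of 1.39 at the transition state and a C9-C4 bond order of 1.42. On the forming side, C4-H3 stands at 45% of its change in bond order, and C9-C1 stands at 42% of its change in bond order. On the breaking side, H3-O3 stands at 51% of its change in bond order, and C1-C7 stands at 59% of its change in bond order. The four forming and breaking bonds have made 49% of their change in bond order on average, with a synchronicity of 0.92 at the transition state. The blind forecast that the transition state would be central holds: the transition state is central.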